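The groups at the reacting atoms can be read off the drawing: `[CH:4]#[CH:9].Clc1cccc(O[BH:8]Oc2cccc(Cl)c2)c1>>Clc1cccc(O[B:8](Oc2cccc(Cl)c2)[CH:4]=[CH2:9])c1`. As drawn, from left to right, this step is a hydroboration of an alkyne by a free monomeric borane, boron and hydrogen adding to one side over four centres.

The alkyne is ethyne, `[CH:4]#[CH:9]`, and it has no substituent at all: C4 and C9 are joined by a triple bond, each carries one hydrogen, and nothing but the labels tells the two carbons apart. In the borane, `Clc1cccc(O[BH:8]Oc2cccc(Cl)c2)c1`, B8 has three neighbours: the hydrogen H8 and two oxygen atoms. B8 bears no carbon, and all of its bonds run to hydrogen and oxygen. Each oxygen atom leads on to a benzene ring that carries a chlorine atom meta to the oxygen. Between B8 and each chlorine atom lie one oxygen atom and three ring carbons.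

Two bonds form and one breaks. B8-H8 breaks. C4-B8 forms between boron and one alkyne carbon, and C9-H8 forms between the hydrogen that has left boron and the other alkyne carbon. The product, `[CH2:9]=[CH:4][B:8](Oc1cccc(Cl)c1)Oc1cccc(Cl)c1`, has a carbon-carbon double bond at C4-C9 where the alkyne had its triple bond. C4 now bears boron and one hydrogen, and C9 bears two hydrogens.

Electronic energies in the gas phase, barriers from the separated molecules; both levels on geometries from B3LYP-D3(BJ)/def2-SVP. 21.1 kcal/mol at B3LYP-D3(BJ)/def2-SVP, 26.8 kcal/mol at B3LYP-D3(BJ)/def2-TZVP: this step's barrier moves by +5.7 kcal/mol between the two. Of its class 67 steps are computed alike: for them that move has a median of +4.1 kcal/mol, and eight of ten lie between +3.5 kcal/mol and +5.6 kcal/mol: this step lies over the upper end of that span. For a next step computed alike expect the barrier at B3LYP-D3(BJ)/def2-TZVP within 1.5 kcal/mol of its barrier at B3LYP-D3(BJ)/def2-SVP plus the class's median: it held in eight of ten or more of these steps. With nothing added this step's barriers at B3LYP-D3(BJ)/def2-SVP and at B3LYP-D3(BJ)/def2-TZVP lie 5.7 kcal/mol apart; adding the median gives 25.2 kcal/mol and leaves 1.6 kcal/mol: outside the allowance. This step is one of the 67 steps counted.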